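Your question: which bonds change when `[C-:4]#[O+:1]` is set beside `[H]/N=[C:5](\[C:3]#N)[N:7](C)C` and the two computed steps are laid end to end, and how high do the saddle points stand?

Let us open with the bonds of the opening step: in step 1 C4-C5 and N7-C4 form and N7-C5 breaks. Read that against the drawings. In `[H]/N=[C:5](\[C:3]#N)[N:7](C)C` the carbon C5 carries three groups: the imine nitrogen with its hydrogen, a cyano group, and the dimethylamino nitrogen N7. Carbon monoxide, `[C-:4]#[O+:1]`, brings the carbon C4 and the oxygen O1. It is drawn with a triple bond, a formal negative charge on C4 and a formal positive charge on O1.

Now the product, `[H]/N=[C:5](/[C:4](=[O:1])[N:7](C)C)[C:3]#N`. In the product C4 is bonded to both C5 and N7, and there is no bond between C5 and N7. The carbonyl is drawn as a double bond, and the formal charges are gone. What this step leaves behind is one molecule where there were two: a dimethylamide group on the imine carbon. On both sides of this step the cyano group and the imine hydrogen are drawn alike, and N7 bears its two methyl groups.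

What does the saddle point between these two drawings look like? Three of the four atoms whose bonds change, C4, C5 and N7, form a ring there, and O1 stands outside it. How far apart are the ring atoms? The optimised structure has lengths of 1.76 Å for C4-C5 and 1.60 Å for N7-C4 and 1.67 Å for N7-C5 at the saddle point of step 1. To ask how much bonding each contact holds, one convention is needed: the bond orders are of Wiberg's kind, in the IAO basis and the charges are IAO charges, at B3LYP-D3(BJ)/def2-SVP on the data set's geometries. Which of the two new bonds to C4 has come further, and how much is left of the bond that breaks? The ring shows a C4-C5 bond order of 0.57 at the saddle point of step 1, an N7-C4 bond order of 0.75 and an N7-C5 bond order of 0.64. The carbonyl bond outside the ring comes with a C4-O1 bond order of 2.01.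

A word on the labels comes next, since we are about to carry them on.

Labels run through the whole chain; which of several like atoms carries a label into the next step is our convention and no finding.

Now the second step: in step 2 N7-C3 forms and C5-C3 and N7-C4 break. Look at the amide once more. N7 is bonded to C4, C4 to C5, and C5 to the cyano carbon C3. These four atoms, N7, C4, C5 and C3, are the reacting atoms, and at the saddle point they form a ring of four. On the product side there are two molecules. In `C[N:7](C)[C:3]#N` the nitrogen N7, with its two methyl groups, is bonded directly to the cyano carbon C3. What is left is `N=[C:5]=[C:4]=[O:1]`: a row of four heavy atoms with the nitrogen at one tip, then C5, then C4, then O1 at the other tip, drawn with double bonds throughout. As drawn, C4-C5 rises to a double bond.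

How far has each contact of the four-membered ring come at its saddle point? The computed geometry has lengths of 1.44 Å for N7-C3 and 2.04 Å for C5-C3 and 1.74 Å for N7-C4 at the saddle point of step 2. In bond orders the ring shows an N7-C3 bond order of 0.92, a C5-C3 bond order of 0.32 and an N7-C4 bond order of 0.57. The fourth side of the ring comes with a C4-C5 bond order of 1.25.

That is each step by itself. For the two ends of the chain there is one careful statement.

From the first structure to the last, by the labels: C4-C5 and N7-C3 are there at the end and were not at the start; N7-C5 and C5-C3 were there at the start and are not at the end; N7-C4 forms and breaks again on the way.

Now the energies, and what kind of numbers they are.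

A barrier counts from the side before its step, each molecule optimised on its own; all energies are electronic energies, without zero-point or thermal corrections, at B3LYP-D3/TZVP in the gas phase.

The RGD1 data set reports no path followed from any of these saddle points at a DFT level: it tied each to its reaction by a trained classifier; the energies, at B3LYP-D3/TZVP, are the set's; the bond orders and charges, at B3LYP-D3(BJ)/def2-SVP on its geometries, are ours.

The numbers do not say that a molecule would take this road: the data set holds each step as an entry of its own, and the joining is ours: one entry's product is the next entry's reactant, and its energies in the two entries agree within 0.05 kcal/mol.

The profile in kcal/mol, heights counted from the starting molecules: step 1, a barrier of 68.0 to a saddle point at 68.0, product at -11.5; step 2, a barrier of 80.5 to a saddle point at 69.0, products at 50.9.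

Stand on the product of the first step and look in both directions: the way on from the product of step 1, 80.5 kcal/mol to get over step 2's saddle point, is higher than the way back, 79.5 kcal/mol to get over step 1's. The height of the second saddle point is plain bookkeeping: the product of step 1 lies 11.5 kcal/mol below the starting molecules; step 2's barrier is 80.5 kcal/mol; so its saddle point lies 69.0 kcal/mol above the starting molecules. With the two steps set against each other, the largest barrier, 80.5 kcal/mol, is step 2's, and no rise to a later saddle point is larger: judged by electronic energy, step 2 is the slowest step of this chain. As for the two fragments, the end of this chain lies 50.9 kcal/mol above the starting molecules. And for the top of this road, the highest point of this chain is the saddle point of step 2, 69.0 kcal/mol above the starting molecules.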